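In the reaction `Fc1ccc([N:9]=[N+:6]=[N-:2])cc1.OC[C:3]#[CH:7]>>OC[c:3]1[n:9](-c2ccc(F)cc2)[n:6][n:2][cH:7]1`, the azide end N9 carries the para-fluorophenyl ring, the alkyne carbon C3 carries the hydroxymethyl group, and the alkyne carbon C7 carries a hydrogen. N2, at the other end of the azide, bears no substituent. The step drawn here, read from left to right, is a 1,3-dipolar cycloaddition of an azide to an alkyne. Two new bonds form, N9-C3 and N2-C7. The product `OCc1cnnn1-c1ccc(F)cc1` holds a five-membered ring, with the hydroxymethyl group and the aryl ring on adjacent ring atoms.

The forecaster reasoned that both new bonds would form in a single event. The forecaster judged the hydroxymethyl group a weak perturbation of the alkyne. It expected the para-fluorophenyl group to lower the frontier orbital energies of the azide slightly. The forecaster concluded that the pairing would stay unactivated. The forecaster reasoned that both termini would have to bend and that the azide would have to give up its linear geometry. The two groups on adjacent positions were expected to push the barrier up a bit further. The forecaster reasoned that two pi bonds would give way to two sigma bonds and that an aromatic five-membered ring would form. It expected a strong release of energy from that exchange.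

The question now is how high the saddle point lies. What follows is electronic energy at ωB97M-V/def2-TZVP on geometries from B3LYP-D3(BJ)/def2-SVP in the gas phase, with each barrier counted from the separated molecules, wherever nothing else is named. The calculation finds a 17.7 kcal/mol barrier in electronic energy above the separated molecules at ωB97M-V/def2-TZVP//B3LYP-D3(BJ)/def2-SVP in the gas phase. The blind forecast of 26.0 kcal/mol for the barrier in electronic energy above the separated molecules at ωB97M-V/def2-TZVP//B3LYP-D3(BJ)/def2-SVP in the gas phase turned out 8.3 kcal/mol too high.

Keeping the structures of the saddle point and of the minima on both sides as B3LYP-D3(BJ)/def2-SVP gave them, the barrier in electronic energy above the separated molecules in the gas phase is 10.1 kcal/mol at B3LYP-D3(BJ)/def2-SVP, 17.3 kcal/mol at M06-2X/6-311+G(d,p), 14.6 kcal/mol at ωB97X-D/def2-SVP and 17.7 kcal/mol at ωB97M-V/def2-TZVP. The geometry's own level serves as the reference for two shifts. Set against B3LYP-D3(BJ)/def2-SVP, M06-2X/6-311+G(d,p)//B3LYP-D3(BJ)/def2-SVP raises the barrier, counted from the separated molecules, by 7.2 kcal/mol; both barriers are in electronic energy in the gas phase. Next, set against B3LYP-D3(BJ)/def2-SVP, ωB97X-D/def2-SVP//B3LYP-D3(BJ)/def2-SVP raises the barrier, counted from the separated molecules, by 4.5 kcal/mol; both barriers are in electronic energy in the gas phase.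

Solvent enters last, through two continuum models of each of two solvents. In the first solvent, going from the gas phase to a conductor-like polarizable continuum model of acetonitrile at B3LYP-D3(BJ)/def2-SVP, in electronic energy, raises the barrier, counted from the separated molecules, by 2.8 kcal/mol. Its second model follows: going from the gas phase to the SMD (solvation model based on density) continuum model of acetonitrile at B3LYP-D3(BJ)/def2-SVP, in electronic energy, raises the barrier, counted from the separated molecules, by 1.8 kcal/mol. For the other solvent, going from the gas phase to a conductor-like polarizable continuum model of toluene at B3LYP-D3(BJ)/def2-SVP, in electronic energy, raises the barrier, counted from the separated molecules, by 1.6 kcal/mol. Its second model closes the series: going from the gas phase to the SMD (solvation model based on density) continuum model of toluene at B3LYP-D3(BJ)/def2-SVP, in electronic energy, moves the barrier, counted from the separated molecules, by 0.5 kcal/mol: the two values count as about the same.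

The step leads to the ring itself. The path ends with a reaction energy of -67.0 kcal/mol in electronic energy between the minima at the two ends of the path at ωB97M-V/def2-TZVP//B3LYP-D3(BJ)/def2-SVP in the gas phase. The geometry's own level gives a reaction energy of -64.2 kcal/mol in electronic energy between the minima at the two ends of the path at B3LYP-D3(BJ)/def2-SVP in the gas phase. The separate molecules give a reaction energy of -73.9 kcal/mol in electronic energy between the separate, relaxed molecules of the two sides at ωB97M-V/def2-TZVP//B3LYP-D3(BJ)/def2-SVP in the gas phase. As to the overall balance of the step, the blind forecast of -60.0 kcal/mol for the reaction energy in electronic energy between the separate, relaxed molecules of the two sides at ωB97M-V/def2-TZVP//B3LYP-D3(BJ)/def2-SVP in the gas phase turned out 13.9 kcal/mol too high.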